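`CC(C)/[CH:2]=[S+:6]/[O-:8].FC(F)(F)[C:7]#[CH:9]>>CC(C)[C@H:2]1[S:6][O:8][CH:9]=[C:7]1C(F)(F)F`

`Fc1cc(F)cc(/[CH:2]=[S+:6]/[O-:8])c1.FC(F)(F)[C:7]#[CH:9]>>Fc1cc(F)cc([C@H:2]2[S:6][O:8][CH:9]=[C:7]2C(F)(F)F)c1`

The two reactions shown share their class: either one, taken from left to right as drawn, is a 1,3-dipolar cycloaddition of a sulfine (a thiocarbonyl oxide) to an alkyne.

The single change between the two structures is the group on C2: the isopropyl member carries an isopropyl group there, the 3,5-difluorophenyl member a 3,5-difluorophenyl ring. The left-hand side of each reaction holds two molecules. One is the sulfine, in which C2 is double-bonded to S6 and S6 is bonded to O8, with a formal positive charge on S6 and a formal negative charge on O8. The other, identical in both members, is an alkyne: C7 is triple-bonded to C9, C7 bears a trifluoromethyl group and C9 bears a hydrogen. The right-hand side of each reaction holds one molecule, a five-membered ring running C2, S6, O8, C9, C7 and back to C2, with no formal charges. Two bonds form: C2-C7 and O8-C9. C2-S6 is double on the left-hand side and single on the right-hand side; C7-C9 is triple on the left-hand side and double on the right-hand side. The changed group sits directly on C2, an atom whose bonds change, on both sides of both reactions. On the left-hand side C2 is the sulfine carbon; on the right-hand side it is the ring carbon between S6 and C7. The two fluorine atoms of the 3,5-difluorophenyl group stand on ring carbons two bonds from the ring carbon attached to C2.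

The same structures, those optimised in the gas phase, are used in both media; one definition serves both members: right-hand side less left-hand side, taken between the separate, relaxed molecules of the two sides; neither the kind of energy nor the level changes: each number is an electronic reaction energy at B3LYP-D3(BJ)/def2-SVP; lower means more negative or less positive, and a lower member is named only where the two differ by more than 1.0 kcal/mol.

The isopropyl member has a reaction energy of -75.5 kcal/mol in the gas phase, the 3,5-difluorophenyl member one of -70.6 kcal/mol, so that the isopropyl member lies 4.9 kcal/mol lower.

Taken in a conductor-like polarizable continuum model of acetonitrile, the reaction energy is -70.6 kcal/mol in the isopropyl member's case and -67.0 kcal/mol in the 3,5-difluorophenyl member's; the two differ by 3.6 kcal/mol, with the isopropyl member the lower.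

The difference, the 3,5-difluorophenyl member's reaction energy less the isopropyl member's, is what a formal exchange would cost or give: the 3,5-difluorophenyl member's reaction forwards together with the isopropyl member's backwards.

Between the gas phase and the conductor-like model of acetonitrile the shifts in reaction energy are +4.9 kcal/mol for the isopropyl member, +3.6 kcal/mol for the 3,5-difluorophenyl member; that takes the difference from +4.9 kcal/mol to +3.6 kcal/mol: a change of 1.3 kcal/mol.

Within the class (566 counted pairs from 461 reactions), one reaction energy shifts by 4.7 kcal/mol and a pair's difference by 0.5 kcal/mol (median sizes); in eight pairs out of ten the difference changes by 1.0 kcal/mol at most; a lower member is named in the gas phase in 435 pairs; in the conductor-like model of acetonitrile that member stays lower in 411, gives way in 1, and the call is too close in 23; this pair was itself counted.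

Looking ahead to the next pair of this class, the difference in the gas phase serves as the estimate in the conductor-like model of acetonitrile, to within 1.0 kcal/mol eight times out of ten; of the 435 ranked pairs the ranking survives in 411; one reaction energy alone shifts by 4.7 kcal/mol in the median, at least double the 0.5 kcal/mol of a difference; the counts compare one setting with the other and give no verdict on the continuum model.

The rule, applied to this pair, misses by 1.3 kcal/mol, outside the 1.0 kcal/mol allowed; the ranking is the same both times: the isopropyl member lies lower in the gas phase and in the conductor-like model of acetonitrile.

How often such an estimate holds was counted on some computed cases of the class; for further cases it may hold less often.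

A basis as small as def2-SVP describes oxidised sulfur poorly. With the geometries unchanged, a better level, ωB97M-V/def2-TZVP, gives gas-phase reaction energies of -61.2 kcal/mol for the isopropyl member and -59.9 kcal/mol for the 3,5-difluorophenyl member. In acetonitrile, by the same solvent shifts as above, they become -56.3 kcal/mol for the isopropyl member and -56.3 kcal/mol for the 3,5-difluorophenyl member, so there the two reaction energies are too close to rank.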